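Question: for the cycloaddition `CS[c:2]1o[cH:5][cH:3][cH:4]1.N#C[C:7](C#N)=[CH2:6]>>CS[C@@:2]12O[C@@H:5]([CH:3]=[CH:4]1)[C:7](C#N)(C#N)[CH2:6]2`, how high is the barrier, and which numbers can carry that name?

Start from the drawn structures. In `CS[c:2]1[cH:4][cH:3][cH:5]o1` the methylthio group sits on C2, next to the ring oxygen, and C5 on the other side of that oxygen bears a hydrogen. In `[CH2:6]=[C:7](C#N)C#N` both cyano groups sit on C7, and C6 is a bare methylene end. C2-C6 forms and C5-C7 forms. C2-C4 drops to a single bond, C3-C5 drops to a single bond, C6-C7 drops to a single bond, and C4-C3 rises to a double bond. The reacting atoms close a ring of six at the saddle point, and the product is the oxygen-bridged bicycle `CS[C@]12C=C[C@H](O1)C(C#N)(C#N)C2`.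

The forecaster reasoned that the sulfur lone pair pushes up the filled frontier orbital of the furan, and that the cyano groups pull down the empty orbital of the alkene. The barrier should then lie below that of an unactivated pair. The forecaster thought that positive charge building up in the ring would land away from C2 in this pairing, and that sulfur and oxygen could then give it no direct support (a mistake for the oxygen, which can directly support a positive charge on C5). It reasoned that this would put the barrier somewhat above that of the other pairing. For the reaction energy, the forecaster argued that the gain from two new sigma bonds would be offset by what the furan ring gives up and by the cost of the bridge.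

One convention comes before any energy: unless something else is named, an energy here is an electronic energy at ωB97M-V/def2-TZVP on geometries from B3LYP-D3(BJ)/def2-SVP in the gas phase, and a barrier is counted from the separated molecules. At the saddle point the calculation finds a barrier in electronic energy above the separated molecules at ωB97M-V/def2-TZVP//B3LYP-D3(BJ)/def2-SVP in the gas phase that comes to 12.7 kcal/mol. The blind forecast of 16.0 kcal/mol for the barrier in electronic energy above the separated molecules at ωB97M-V/def2-TZVP//B3LYP-D3(BJ)/def2-SVP in the gas phase was 3.3 kcal/mol too high. For the two sides of the equation it gives a reaction energy of -14.4 kcal/mol in electronic energy between the separate, relaxed molecules of the two sides at ωB97M-V/def2-TZVP//B3LYP-D3(BJ)/def2-SVP in the gas phase. On that energy, the blind forecast of -13.0 kcal/mol for the reaction energy in electronic energy between the separate, relaxed molecules of the two sides at ωB97M-V/def2-TZVP//B3LYP-D3(BJ)/def2-SVP in the gas phase was 1.4 kcal/mol too high, which counts as a hit.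

Now the kind of energy. With vibrations included, going from electronic energy to electronic energy with zero-point energy at B3LYP-D3(BJ)/def2-SVP in the gas phase raises the barrier, counted from the separated molecules, by 1.2 kcal/mol. Next, going from electronic energy to enthalpy at B3LYP-D3(BJ)/def2-SVP in the gas phase moves the barrier, counted from the separated molecules, by 0.6 kcal/mol, which counts as about the same. The same saddle point then has a barrier in free energy (harmonic, 1 atm) above the separated molecules at ωB97M-V/def2-TZVP//B3LYP-D3(BJ)/def2-SVP in the gas phase that comes to 27.2 kcal/mol. The treatment of low modes after Grimme places each vibration's entropy between that of a harmonic oscillator and that of a free rotor, closer to the rotor the softer the vibration, while zero-point energy and enthalpy stay harmonic. It leads to a barrier in free energy (low modes after Grimme, 1 atm) above the separated molecules at ωB97M-V/def2-TZVP//B3LYP-D3(BJ)/def2-SVP in the gas phase that comes to 27.6 kcal/mol. Changing the standard state in the harmonic treatment leaves a barrier in free energy (harmonic, 1 M) above the separated molecules at ωB97M-V/def2-TZVP//B3LYP-D3(BJ)/def2-SVP in the gas phase that comes to 25.3 kcal/mol.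

Now the level of theory. On the same geometries, the barrier in electronic energy above the separated molecules in the gas phase, always with the saddle point and the minima on both sides as optimised at B3LYP-D3(BJ)/def2-SVP, comes to 8.4 kcal/mol at B3LYP-D3(BJ)/def2-SVP, 10.3 kcal/mol at M06-2X/6-311+G(d,p), 9.9 kcal/mol at M06-2X/6-31G(d), 12.9 kcal/mol at M06-2X/def2-TZVP and 12.7 kcal/mol at ωB97M-V/def2-TZVP.

Solvent models come at the end. For toluene, going from the gas phase to the SMD (solvation model based on density) continuum model of toluene at B3LYP-D3(BJ)/def2-SVP, in electronic energy, lowers the barrier, counted from the separated molecules, by 1.2 kcal/mol. For acetonitrile, going from the gas phase to the SMD (solvation model based on density) continuum model of acetonitrile at B3LYP-D3(BJ)/def2-SVP, in electronic energy, lowers the barrier, counted from the separated molecules, by 3.0 kcal/mol.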